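I start with what is drawn. The reactant is `[H]/N=[C:5](\[N:6]=[CH:9]/C)[N:8](C)N`. C5 is the hub. It carries an imine nitrogen with one hydrogen, it carries N6, and it carries N8. N8 holds a methyl group and an amino group. N6 is doubly bonded to C9, and C9 holds one hydrogen and a methyl group.

Now the product, `[H]/N=[C:5]1\[N-:6][C@@H:9](C)[N@@+:8]1(C)N`. N8 is joined to C9 there. I count the ring: C5, N6, C9, N8. Four atoms. N8 has four partners and a formal positive charge. N6 has two partners and a formal negative charge. C9 has become a stereocentre with four single bonds.

I list the changes that the drawings show. N8-C9 forms. C9-N6 drops to a single bond. The imine on C5 is drawn the same on both sides, and I leave it alone.

That gives me my questions. How high is the climb to a four-membered ring with separated charges? Where on the path does the transition state lie? How long is N8-C9 at the start of the stretch in which the bonds change, and how long at its end? Does the path run in one go?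

I need conventions before I touch any number. For the energies, barriers are counted from the minimum at the reactant end of the path; unless something else is named they are given in electronic energy, in the gas phase, at B3LYP-D3(BJ)/def2-SVP. For the electronic bookkeeping, the charges are IAO charges and the bond orders are of Wiberg's kind, in the IAO basis.

I go to the reactant end and look at the gap between N8 and C9. The calculation finds that 4% into the stretch of the path in which the bonds change, the electronic energy at B3LYP-D3(BJ)/def2-SVP in the gas phase stands at 25.4 kcal/mol above the minimum at the reactant end of the path; N8-C9 is 2.42 Å long (bond order 0.07).

I move on along the path and keep my eye on the same two atoms. Where is the top? According to the calculation, the transition state comes at 61% of the stretch of the path in which the bonds change. I look at N8-C9 right there, where 61% into the stretch of the path in which the bonds change, the electronic energy at B3LYP-D3(BJ)/def2-SVP in the gas phase stands at 42.6 kcal/mol above the minimum at the reactant end of the path; N8-C9 is 1.97 Å long (bond order 0.47).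

How does that place count on the scale of bond change? The calculation says that judged by how far the bond changes have come, the transition state is central. For the new bond itself it finds that N8-C9 is half changed at 57% of the stretch of the path in which the bonds change.

Is there any pause on the way? In the calculation the path has a single stage.

Now the height. The path's own top amounts to a 42.6 kcal/mol barrier in electronic energy above the minimum at the reactant end of the path at B3LYP-D3(BJ)/def2-SVP in the gas phase. A second energy on the same geometries gives a 42.1 kcal/mol barrier in electronic energy above the minimum at the reactant end of the path at ωB97M-V/def2-TZVP//B3LYP-D3(BJ)/def2-SVP in the gas phase.

One thing remains, the product end. I look once again at the closing ring bond and at the energy beside it. The calculation finds that 96% into the stretch of the path in which the bonds change, the electronic energy at B3LYP-D3(BJ)/def2-SVP in the gas phase stands at 36.4 kcal/mol above the minimum at the reactant end of the path; N8-C9 is 1.65 Å long (bond order 0.79).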